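In `Fc1cccc([C:7](=[CH:3]/[CH:8]=[CH2:5])/[CH:4]=[CH:6]\[CH3:9])c1>>Fc1cccc([C:7](/[CH:3]=[CH:8]\[CH3:5])=[CH:4]/[CH:6]=[CH2:9])c1`, the reacting atoms C9 and C5 are the two ends of an open chain of seven carbons. C9 is a methyl carbon and H9 is one of its three hydrogens; C5 is a terminal methylene carbon with two hydrogens. Along the chain the atoms run C5, C8, C3, C7, C4, C6, C9, with double bonds at C8-C5, C7-C3 and C6-C4 and single bonds at C3-C8, C4-C7 and C9-C6. The one substituent on the chain is a phenyl ring on its middle carbon, C7, and this ring carries a fluorine meta to C7. C3, C8, C4 and C6 each carry one hydrogen, and neither reacting atom bears any group beyond hydrogen and the chain. As drawn, from left to right, this step is a [1,7]-sigmatropic hydrogen shift. H9 passes from one end of the chain to the other: the H9-C9 bond breaks and the H9-C5 bond forms. Every carbon-carbon bond of the chain changes its order. C9-C6, C4-C7 and C3-C8 each rise to a double bond, and C6-C4, C7-C3 and C8-C5 each drop to a single bond. The ring and its fluorine keep all their bonds, and the bond from C7 to the ring is unchanged. The product is new in its labels alone: drawn plain it is the structure `C=C/C=C(\C=C/C)c1cccc(F)c1` again, with C5 now a methyl carbon bearing the former H9, C9 a terminal methylene carbon, and the double bond of C7 running to C4. Geometries from B3LYP-D3(BJ)/def2-SVP; on them electronic energies in the gas phase, barriers from the reactant at its lowest located minimum. This step's barrier reads 20.8 kcal/mol at B3LYP-D3(BJ)/def2-SVP and 27.3 kcal/mol at ωB97M-V/def2-TZVP, a move by +6.5 kcal/mol. Its class, 151 steps computed alike, has a median of +6.5 kcal/mol for that change, with eight of ten from +5.7 kcal/mol to +7.3 kcal/mol: this step lies inside that span. Add the class's median to a barrier at B3LYP-D3(BJ)/def2-SVP: in eight of ten or more of these steps the sum lay within 0.8 kcal/mol of the barrier at ωB97M-V/def2-TZVP; on a next step of the class allow for as much. On this step itself 20.8 kcal/mol with the median added gives 27.3 kcal/mol, 0.0 kcal/mol from the 27.3 kcal/mol at ωB97M-V/def2-TZVP: within that allowance.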